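Which bonds change in the rearrangement `CCOC(=O)[C@@:6](C)([CH2:2][CH:4]=[CH2:7])[CH:5]=[CH2:9]>>CCOC(=O)/[C:6](C)=[CH:5]/[CH2:9][CH2:7][CH:4]=[CH2:2]`, and how high is its barrier?

The bond to be made is C7-C9 and the bond to be broken is C2-C6. In the reactant C6 is a quaternary carbon. It carries the methyl group, the ethyl ester group, a vinyl arm through C5 and an allyl arm through C2. These four groups differ, so C6 is a stereocentre. In the allyl arm C2 is a methylene carbon joined to C4, and C4 is doubly bonded to the methylene end C7. In the vinyl arm C5 is doubly bonded to the methylene end C9. Read along the chain, the six carbons run C7, C4, C2, C6, C5, C9, with a double bond at each end and the single bond C2-C6 in the middle.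

The two methylene ends C7 and C9 are the atoms that join, and the middle bond is the one that is cut. C4-C2 rises to a double bond and C6-C5 rises to a double bond. C7-C4 drops to a single bond and C5-C9 drops to a single bond. One bond forms, one breaks and four change their order, all in the same step. At the transition state the six reacting atoms form a ring, and in the calculation this ring is a boat, with the ester carbonyl group s-cis to the developing C6-C5 double bond.

The product as drawn is an open chain again. C6 now carries the methyl group, the ester group and a double bond to C5, so its stereocentre is gone. C9 and C7 are neighbouring methylene carbons between the double bonds C6-C5 and C4-C2, and C2 is now a methylene end.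

No structure was relaxed in a solvent: each number there rests on single points at the gas-phase geometries and is set against the gas phase; energies are electronic, at B3LYP-D3(BJ)/def2-SVP, the barrier counted from the minimum at the reactant end of the path; 0.5 kcal/mol or less counts as about the same. The calculation gives this step a barrier of 32.9 kcal/mol in the gas phase. With the conductor-like model, acetonitrile lowers the barrier by 0.3 kcal/mol; toluene lowers it by 0.2 kcal/mol: both count as about the same as in the gas phase. With SMD, acetonitrile lowers the barrier by 0.3 kcal/mol; toluene lowers it by 0.3 kcal/mol: both count as about the same as in the gas phase. For each solvent the two continuum models, the conductor-like one and SMD, give barriers within 0.5 kcal/mol of each other. The charges are IAO charges. The labelled atoms are the six chain carbons C2, C4, C5, C6, C7 and C9 as drawn, where C7-C9 forms, C2-C6 breaks, C4-C2 and C6-C5 rise to double bonds, and C7-C4 and C5-C9 drop to single bonds. The labelled atoms bear about as much charge, whatever its sign, at the transition state as at the reactant end of the path. Of every 100 steps computed alike whose labelled atoms bear about as much charge, signs aside, at the transition state, acetonitrile in the conductor-like model lowers the barrier in 51, leaves it about the same in 33 and raises it in 16: this step is one of the 33 with about the same barrier; in SMD acetonitrile leaves this step's barrier about the same. This step's gas-phase barrier is better taken from ωB97M-V/def2-TZVP, which on the same geometries gives 42.7 kcal/mol.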